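The groups on and next to the reacting atoms can be read off the reaction as drawn, `[H]/N=[CH:5]/[O:7]N/[N:1]=[N:6]\C>>[H]/N=[CH:5]/[N+:1](N[O-:7])=[N:6]/C`. The steps of one class all share one pattern of changing bonds between the same elements; in this step a carbon-nitrogen bond forms and a carbon-oxygen bond breaks; the members are steps that start from one molecule, taken from two public data sets and computed anew. In the steps of one class the same bonds change and the same ones share an atom; the members have at most 10 non-hydrogen atoms. The reactant is an open chain of seven non-hydrogen atoms and holds no ring. At one end stands an imino group whose nitrogen bears a hydrogen; its carbon, C5, carries one hydrogen and a single bond to O7. On its other side O7 is bonded to an unlabelled nitrogen that bears one hydrogen, and this nitrogen is bonded to N1. N1 is doubly bonded to N6, and N6 carries the methyl group at the end of the chain. O7 and the unlabelled nitrogen stand between C5 and N1, so the two atoms that become bonded lie three bonds apart in the reactant. C5-N1 forms and C5-O7 breaks in the same step, which takes the imino carbon from oxygen to nitrogen. In the product N1 bears three neighbours, C5, N6 and the unlabelled nitrogen, and has a formal positive charge. O7 is now a terminal oxygen on the unlabelled nitrogen, with a formal negative charge. Geometries from B3LYP-D3(BJ)/def2-SVP; on them electronic energies in the gas phase, barriers from the minimum at the reactant end of the path. From M06-2X/def2-TZVP to ωB97M-V/def2-TZVP this step's barrier goes from 53.4 kcal/mol to 52.4 kcal/mol: by -1.0 kcal/mol. Of its class 120 steps are computed alike: for them that move has a median of -2.3 kcal/mol, and eight of ten lie between -3.1 kcal/mol and -0.2 kcal/mol: this step lies inside that span. For a next step of this class computed alike, add the class's median to its barrier at M06-2X/def2-TZVP and allow 2.1 kcal/mol either way for the barrier at ωB97M-V/def2-TZVP: of the steps counted, eight of ten or more bear that out. Taken as it is, this step's barrier at M06-2X/def2-TZVP misses the one at ωB97M-V/def2-TZVP by 1.0 kcal/mol; once the median is added the distance is 1.3 kcal/mol (the sum: 51.1 kcal/mol): within the allowance; on this step the median added makes the miss larger, not smaller. The 120 steps counted include this step.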